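Question: along what path, and over what barrier, does the step `C[C:2]#[N+:7][O-:5].c1coc([CH:6]=[O:4])n1>>C[C:2]1=[N:7][O:5][C@@H:6](c2ncco2)[O:4]1` run?

Answer. Two bonds form, C2-O4 and O5-C6. C2-N7 is drawn as a triple bond on the left and as a double bond on the right. O4-C6 drops to a single bond. N7-O5 is drawn as a single bond on both sides. On the left, C2 carries the methyl group and is joined to N7, which bears the formal positive charge, while O5, bound to N7, bears the formal negative charge. In the second partner, C6 is the aldehyde carbon: it holds one hydrogen, is doubly bonded to O4 and stands on the carbon between oxygen and nitrogen of the oxazole ring. On the right both formal charges are gone. The new ring, as drawn, runs C2, N7, O5, C6, O4 and back to C2, which makes five ring atoms. The oxazole ring is drawn alike on both sides and stays on C6, and the methyl group stays on C2. C6 now holds O4, O5, a hydrogen and the oxazole ring.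

The step drawn here, read from left to right, is a 1,3-dipolar cycloaddition of a nitrile oxide to a carbonyl group. The path has a single stage.

The path can now be followed from the reactant end. For the energies, what follows is electronic energy at B3LYP-D3(BJ)/def2-SVP in the gas phase wherever nothing else is named, with each barrier counted from the complex of the two partners. For the bonds, bond orders are Wiberg bond orders in the IAO basis. The pairs of atoms to look at are C2 with O4 and O5 with C6. At 27% of the stretch of the path in which the bonds change the electronic energy at B3LYP-D3(BJ)/def2-SVP in the gas phase is 13.7 kcal/mol above the complex of the two partners, with C2-O4 at 2.10 Å (bond order 0.16), O5-C6 at 2.26 Å (0.18).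

Where on the path does the transition state lie? The transition state comes at 41% of the stretch of the path in which the bonds change. How high does it stand? The calculation gives a 16.0 kcal/mol barrier in electronic energy above the complex of the two partners at B3LYP-D3(BJ)/def2-SVP in the gas phase. Beside it stands a 15.7 kcal/mol barrier in electronic energy above the complex of the two partners at ωB97M-V/def2-TZVP//B3LYP-D3(BJ)/def2-SVP in the gas phase. How far have the two forming bonds come at that point? The two forming bonds have made 31% of their change in bond order at the transition state, on average: by that measure (under 40% early, over 60% late) it is early; where it lies on the way, in per cent of the stretch, is another measure.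

Beyond the saddle point, the same two pairs of atoms are the ones to look at, C2 with O4 and O5 with C6. At 51% of the stretch of the path in which the bonds change the electronic energy at B3LYP-D3(BJ)/def2-SVP in the gas phase is 14.4 kcal/mol above the complex of the two partners, with C2-O4 at 1.81 Å (bond order 0.49), O5-C6 at 2.06 Å (0.39). The point at 51% of that stretch is not the path's end: its energy stands 36.6 kcal/mol above the minimum at the product end of the path. The step has a reaction energy of -22.2 kcal/mol in electronic energy between the minima at the two ends of the path at B3LYP-D3(BJ)/def2-SVP in the gas phase. On the same geometries the more reliable ωB97M-V/def2-TZVP gives this step a reaction energy of -33.1 kcal/mol.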